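`COc1ccccc1[CH2:6][CH2:9][S@@:2](C)=[O:1]`

What stays the same in both reactions is the reacting core: a sulfur atom S2 that bears a methyl group and the oxygen O1, joined through C9 to C6, and C6 carries the hydrogen H6. Before trusting any talk of an effect, one has to see exactly what moves. The first member is drawn here: `COc1ccccc1[CH2:6][CH2:9][S@@:2](C)=[O:1]>>COc1ccccc1[CH:6]=[CH2:9].C[S:2][OH:1]`. H6-O1 forms, H6-C6 breaks, C9-S2 breaks, O1-S2 drops to a single bond, and C6-C9 rises to a double bond. An alkene leaves, along with a small molecule that holds the methyl group, S2, O1 and H6. The second member is drawn in the same way: `CC(=O)N(C)[CH2:6][CH2:9][S@:2](C)=[O:1]>>CC(=O)N(C)[CH:6]=[CH2:9].C[S:2][OH:1]`. The same atoms carry the same labels, and the same bonds change.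

The one difference is the group on C6: 2-methoxyphenyl in one member, acetyl(methyl)amino in the other. This group is attached directly to a reacting atom, the carbon that gives up H6. Three things have to be known. How high is each barrier? Does the change at C6 show up in the bonds to H6? Does it reach C9-S2, one atom along?

Energies need a stated footing: the level is ωB97M-V/def2-TZVP//B3LYP-D3(BJ)/def2-SVP in the gas phase and the energies are given in electronic energy, unless something else is named; a barrier is counted from the reactant at its lowest located minimum. In the calculation, from the 2-methoxyphenyl member to the acetyl(methyl)amino member the barrier in electronic energy above the reactant at its lowest located minimum at ωB97M-V/def2-TZVP//B3LYP-D3(BJ)/def2-SVP in the gas phase goes up by 5.8 kcal/mol, from 36.6 kcal/mol to 42.4 kcal/mol. A sceptic asks for a second reading of the same barriers. The barrier in electronic energy above the reactant at its lowest located minimum at B3LYP-D3(BJ)/def2-SVP in the gas phase for the 2-methoxyphenyl member, 25.2 kcal/mol, is lower than that for the acetyl(methyl)amino member, 29.3 kcal/mol.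

An energy says nothing yet about the structures at the saddle point, and those are what must be inspected next. For that, by bond order is meant the Wiberg bond order in the IAO basis, by charge the IAO charge, at B3LYP-D3(BJ)/def2-SVP. As for the position of the saddle point on the path, the transition state is central in both members.

The group stands on C6. The bond to ask about now is H6-C6, with H6-O1 as its partner in the transfer of H6. Do these two keep pace with each other? In the optimised structures, at the transition state of the 2-methoxyphenyl member, H6-C6 and H6-O1 are about equally far along. For the other member, H6-O1, H6-C6 and C9-S2 are about equally far along at the transition state of the acetyl(methyl)amino member. Setting the pair side by side, the two members are about the same in the share of its change in bond order that H6-O1 has made, the share of its change in bond order that H6-C6 has made, the charge on H6, the charge on C9 and the charge on O1, all at the transition state.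

C9 is bonded to C6 and carries S2. How far has C9-S2 come in each member? The share of its change in bond order that C9-S2 has made at the transition state of the acetyl(methyl)amino member, 53%, is larger than that at the transition state of the 2-methoxyphenyl member, 46%.

Where does each step end, once the two products stand apart? The reaction energy in electronic energy between the separate, relaxed molecules of the two sides at ωB97M-V/def2-TZVP//B3LYP-D3(BJ)/def2-SVP in the gas phase for the 2-methoxyphenyl member, 20.0 kcal/mol, is higher than that for the acetyl(methyl)amino member, 16.4 kcal/mol.

Two reacting atoms remain to be examined. What charge sits on C6, the atom that carries the changed group? The charge on C6 at the transition state of the 2-methoxyphenyl member, -0.29 e, is more negative than that at the transition state of the acetyl(methyl)amino member, -0.18 e. And what sits on S2, the atom that parts from C9? The charge on S2 at the transition state of the acetyl(methyl)amino member, 0.63 e, is more negative than that at the transition state of the 2-methoxyphenyl member, 0.67 e.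

Does the charge on S2 go along with the barrier in this pair?

In this pair the lower barrier in electronic energy above the reactant at its lowest located minimum at ωB97M-V/def2-TZVP//B3LYP-D3(BJ)/def2-SVP in the gas phase goes with the more positive charge on S2 at the transition state.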